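Start with what sits on the reacting atoms in the reaction as drawn: `N#Cc1cccc(-c2ccc(-[c:4]3[n:3][s:9][c:7](=O)[o:1]3)o2)c1>>N#Cc1cccc(-c2ccc([C:4]#[N+:3][S-:9])o2)c1.O=[C:7]=[O:1]`. The step drawn here, read from left to right, is a loss of carbon dioxide from a 1,3,4-oxathiazol-2-one to a nitrile sulfide.

What does C4 carry? C4 stands in a five-membered ring and bears a furan ring, joined through a furan carbon next to the furan oxygen. The other carbon next to that oxygen bears a phenyl ring, and this phenyl ring has a cyano group meta to the furan link. That cyano group lies outside the labelled atoms and is drawn unchanged on both sides. And C7? It bears the carbonyl oxygen, which has no label, and it sits between S9 and O1. What sits on N3 and S9? Neither atom bears a substituent: each has its two ring neighbours alone.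

Walk round the ring and you meet C4, N3, S9, C7 and O1, and then C4 again. The ring therefore holds two carbons, one nitrogen, one sulfur and one oxygen. Which bonds change? Two bonds break: C4-O1 and S9-C7. The ring is open, and its atoms part into two molecules. C7-O1 rises to a double bond, and C7 now bears two doubly bonded oxygens as carbon dioxide. What is new in the other product? C4-N3 is a triple bond, C4 keeps its furan ring, N3 carries a formal positive charge, and S9, at the end of the chain, carries a formal negative charge.

On geometries from B3LYP-D3(BJ)/def2-SVP throughout: electronic energies in the gas phase, with barriers from the reactant at its lowest located minimum. 43.0 kcal/mol at M06-2X/def2-TZVP, 44.1 kcal/mol at ωB97M-V/def2-TZVP: this step's barrier moves by +1.1 kcal/mol between the two. For that change the class's median is +1.1 kcal/mol over 170 steps computed alike; eight of ten lie between +0.7 kcal/mol and +1.2 kcal/mol; this step lies inside that span. The barrier at M06-2X/def2-TZVP with the class's median added came within 0.4 kcal/mol of the barrier at ωB97M-V/def2-TZVP in eight of ten or more of these steps: allow for as much on a next step of the class. On this step itself 43.0 kcal/mol with the median added gives 44.1 kcal/mol, 0.0 kcal/mol from the 44.1 kcal/mol at ωB97M-V/def2-TZVP: within that allowance; without the median added the miss is 1.1 kcal/mol; this step is one of the 170 steps counted.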